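Two bonds have to change outright in `Fc1c(F)c(F)c([C@@H:6]([CH2:4][CH:7]=[CH2:5])[CH:8]=[CH2:1])c(F)c1F>>Fc1c(F)c(F)c(/[CH:6]=[CH:8]/[CH2:1][CH2:5][CH:7]=[CH2:4])c(F)c1F`: C5-C1 forms and C4-C6 breaks. C1 and C5 are the two terminal methylene carbons of the reactant. C6 bears the pentafluorophenyl ring, and that ring is bonded to C6 on both sides of the arrow. The remaining bonds of the chain need reading too: C7-C4 rises to a double bond, C6-C8 rises to a double bond, C5-C7 drops to a single bond, and C8-C1 drops to a single bond.

As drawn, from left to right, this step is a Cope rearrangement.

What has to be known before any number is trusted? To begin with, where the structures come from. The saddle point and the minima on both sides were optimised at B3LYP-D3(BJ)/def2-SVP in the gas phase. At that saddle point, the reacting atoms form a ring of six atoms, in the boat shape. Every other level here is a single point on those geometries. So two questions stay open. How high is the barrier, and how far does its number differ from one level to another? And what happens to the reaction energy?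

Unless something else is named, an energy here is an electronic energy at B3LYP-D3(BJ)/def2-SVP in the gas phase and a barrier is counted from the reactant at its lowest located minimum. For the climb itself, the calculation has a 35.8 kcal/mol barrier in electronic energy above the reactant at its lowest located minimum at B3LYP-D3(BJ)/def2-SVP in the gas phase. The whole step carries a -3.9 kcal/mol reaction energy in electronic energy between the reactant and the product, each at its lowest located minimum at B3LYP-D3(BJ)/def2-SVP in the gas phase.

What if only the basis set is exchanged? That question leads to B3LYP-D3(BJ)/6-31G(d), which yields a 35.7 kcal/mol barrier in electronic energy above the reactant at its lowest located minimum at B3LYP-D3(BJ)/6-31G(d)//B3LYP-D3(BJ)/def2-SVP in the gas phase. With B3LYP-D3(BJ)/def2-SVP as the reference, B3LYP-D3(BJ)/6-31G(d)//B3LYP-D3(BJ)/def2-SVP moves the barrier, counted from the reactant at its lowest located minimum, by no more than 0.1 kcal/mol, in electronic energy in the gas phase: the two values count as about the same. The step there carries a -4.1 kcal/mol reaction energy in electronic energy between the reactant and the product, each at its lowest located minimum at B3LYP-D3(BJ)/6-31G(d)//B3LYP-D3(BJ)/def2-SVP in the gas phase.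

A sceptic then keeps that basis set and asks about B3LYP/6-31G(d). The answer is a 37.5 kcal/mol barrier in electronic energy above the reactant at its lowest located minimum at B3LYP/6-31G(d)//B3LYP-D3(BJ)/def2-SVP in the gas phase. With B3LYP-D3(BJ)/def2-SVP as the reference, B3LYP/6-31G(d)//B3LYP-D3(BJ)/def2-SVP gives a barrier, counted from the reactant at its lowest located minimum, that is 1.7 kcal/mol higher, in electronic energy in the gas phase. On the same geometries, the whole step comes out as a -6.8 kcal/mol reaction energy in electronic energy between the reactant and the product, each at its lowest located minimum at B3LYP/6-31G(d)//B3LYP-D3(BJ)/def2-SVP in the gas phase.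

What number stands at another functional, M06-2X/6-31G(d)? The calculation arrives at a 42.5 kcal/mol barrier in electronic energy above the reactant at its lowest located minimum at M06-2X/6-31G(d)//B3LYP-D3(BJ)/def2-SVP in the gas phase. With B3LYP-D3(BJ)/def2-SVP as the reference, M06-2X/6-31G(d)//B3LYP-D3(BJ)/def2-SVP gives a barrier, counted from the reactant at its lowest located minimum, that is 6.7 kcal/mol higher, in electronic energy in the gas phase. The step carries a -3.4 kcal/mol reaction energy in electronic energy between the reactant and the product, each at its lowest located minimum at M06-2X/6-31G(d)//B3LYP-D3(BJ)/def2-SVP in the gas phase.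

That functional also has to be tested on a second basis set, and M06-2X/def2-TZVP is the case in hand. Here the answer is a 41.8 kcal/mol barrier in electronic energy above the reactant at its lowest located minimum at M06-2X/def2-TZVP//B3LYP-D3(BJ)/def2-SVP in the gas phase. With B3LYP-D3(BJ)/def2-SVP as the reference, M06-2X/def2-TZVP//B3LYP-D3(BJ)/def2-SVP gives a barrier, counted from the reactant at its lowest located minimum, that is 6.0 kcal/mol higher, in electronic energy in the gas phase. Reactant and product are separated by a -3.0 kcal/mol reaction energy in electronic energy between the reactant and the product, each at its lowest located minimum at M06-2X/def2-TZVP//B3LYP-D3(BJ)/def2-SVP in the gas phase.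

One functional remains to be asked about, and it comes with the basis set of the optimisation: what does PBE0-D3(BJ)/def2-SVP yield? On those geometries, the climb comes out as a 39.3 kcal/mol barrier in electronic energy above the reactant at its lowest located minimum at PBE0-D3(BJ)/def2-SVP//B3LYP-D3(BJ)/def2-SVP in the gas phase. Reactant and product are separated by a -4.0 kcal/mol reaction energy in electronic energy between the reactant and the product, each at its lowest located minimum at PBE0-D3(BJ)/def2-SVP//B3LYP-D3(BJ)/def2-SVP in the gas phase. With B3LYP-D3(BJ)/def2-SVP as the reference, PBE0-D3(BJ)/def2-SVP//B3LYP-D3(BJ)/def2-SVP gives a barrier, counted from the reactant at its lowest located minimum, that is 3.5 kcal/mol higher, in electronic energy in the gas phase.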